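Which groups sit on the reacting atoms? In `O=[S@@:7](c1ccccn1)[O:2][CH2:5][CH:9]=[CH2:1]`, S7 bears a doubly bonded oxygen, a pyridyl ring joined through the carbon next to its nitrogen, and O2. O2 links S7 to the methylene carbon C5. C5 is bonded to the alkene carbon C9, which bears one hydrogen and carries the terminal methylene carbon C1 through a double bond.

What is the step as a whole? It is drawn as `O=[S@@:7](c1ccccn1)[O:2][CH2:5][CH:9]=[CH2:1]>>O=[S:7](c1ccccn1)([CH2:1][CH:9]=[CH2:5])=[O:2]`.

The step drawn here, read from left to right, is a [2,3] rearrangement of an allyl sulfinate to an allyl sulfone.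

Which bonds change between the labelled atoms? C5-O2 breaks and C1-S7 forms. C1-C9 drops to a single bond, C9-C5 rises to a double bond, and O2-S7 rises to a double bond. At the saddle point the reacting atoms form a ring of five atoms.

What is new in `[CH2:5]=[CH:9][CH2:1][S:7](=O)(=[O:2])c1ccccn1`? S7 now bears two doubly bonded oxygens beside the pyridyl ring, and the chain is attached to S7 through C1, with C5 as its terminal methylene carbon.

Electronic energies in the gas phase, barriers from the reactant at its lowest located minimum; both levels on geometries from B3LYP-D3(BJ)/def2-SVP.

At B3LYP-D3(BJ)/def2-SVP this step's barrier is 33.0 kcal/mol, at B3LYP-D3(BJ)/def2-TZVP 27.0 kcal/mol: a move by -6.0 kcal/mol.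

In its class 98 steps are computed alike, median move -7.1 kcal/mol; eight of ten are found in the span from -7.8 kcal/mol to -6.1 kcal/mol: this step lies over the upper end of that span.

The class's median added to the barrier at B3LYP-D3(BJ)/def2-SVP estimates the barrier at B3LYP-D3(BJ)/def2-TZVP for a next step computed alike, 1.0 kcal/mol being the allowance: in the class itself that held for eight of ten or more of the steps.

With nothing added this step's barriers at B3LYP-D3(BJ)/def2-SVP and at B3LYP-D3(BJ)/def2-TZVP lie 6.0 kcal/mol apart; the sum with the median is 25.9 kcal/mol, 1.1 kcal/mol the distance left: outside the allowance.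

The 98 steps counted include this step.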